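`[N-:3]=[N+:5]=[O:4].C/[CH:6]=[CH:1]\C=O>>C[C@H:6]1[N:3]=[N:5][O:4][C@H:1]1C=O`

`[N-:3]=[N+:5]=[O:4].C/[CH:6]=[CH:1]\CC#N>>C[C@@H:6]1[N:3]=[N:5][O:4][C@@H:1]1CC#N`

As drawn, from left to right, either reaction is a 1,3-dipolar cycloaddition of nitrous oxide to an alkene.

Both reactions start from the same small molecule, nitrous oxide, a three-atom chain with N3 at one end, N5 in the middle and O4 at the other end. Both alkenes carry a methyl group on C6, cis to the group on C1. In each reaction two new bonds form, O4-C1 and N3-C6. C1-C6 drops to a single bond, and O4-N5 drops to a single bond. The one change lies in the group on C1. The formyl member has an aldehyde group bonded straight to C1, and the cyanomethyl member has a methylene carrying a cyano group there. C1 gains a bond to O4, so the changed group sits directly on a reacting atom. Each product is a five-membered ring of C1, C6, N3, N5 and O4, with a nitrogen-nitrogen double bond, the methyl group on C6 and the changed group on C1.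

All barriers here are electronic energies from one level, B3LYP-D3(BJ)/def2-SVP; for either member a barrier is the height above the separated molecules; no structure is optimised anew in the solvent model: the geometries are the gas-phase ones; gaps of 1.0 kcal/mol or less are left uncalled.

For the formyl member the barrier in the gas phase is 25.6 kcal/mol, for the cyanomethyl member it is 23.3 kcal/mol; the gap is 2.3 kcal/mol, and the lower barrier is the cyanomethyl member's.

The formyl member's barrier stands at 25.9 kcal/mol and the cyanomethyl member's at 23.7 kcal/mol in a conductor-like polarizable continuum model of toluene, a gap of 2.2 kcal/mol with the cyanomethyl member as the lower.

The barriers move by +0.3 kcal/mol for the formyl member and by +0.4 kcal/mol for the cyanomethyl member between the gas phase and the conductor-like model of toluene; with its sign, as the cyanomethyl member's barrier less the formyl member's, the gap reads -2.3 kcal/mol and then -2.2 kcal/mol: a move of 0.1 kcal/mol.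

Taking the counted pairs of the class together, 214 pairs of 201 reactions, the same change of medium moves a barrier by 0.2 kcal/mol in the median and a pair's gap by 0.2 kcal/mol, sizes without sign; eight of ten gaps move by 0.5 kcal/mol or less; of the 120 pairs whose gap is called in the gas phase, the order in the conductor-like model of toluene is the same in 114, the reverse in none and too close to call in 6; the count takes in this pair too.

When a further pair of the class is taken up, the estimate of the gap in the conductor-like model of toluene is the gap in the gas phase, to within 0.5 kcal/mol in eight cases of ten; the barriers themselves move no further in this class: 0.2 kcal/mol in the median against 0.2 kcal/mol; the 0.5 kcal/mol comes from the spread of the gaps' moves and says nothing of the error of the continuum model.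

The gap of this pair moves by 0.1 kcal/mol, which lies within the 0.5 kcal/mol that covers eight cases of ten; the pair's order holds: the cyanomethyl member has the lower barrier in the gas phase and in the conductor-like model of toluene.

How often such an estimate holds was counted on some computed cases of the class; for further cases it may hold less often.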